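For the step `COC(OC)[C@H:7]1[N:1]=[C:5](OC)[CH2:8]1>>COC(OC)/[CH:7]=[N:1]\[C:5](OC)=[CH2:8]`, how high is the barrier, and how far does that number differ from level to level of theory?

One bond has to break, C7-C8, and no bond forms between atoms that were apart. C5-C8 rises to a double bond, N1-C7 rises to a double bond, and C5-N1 drops to a single bond. The ring as drawn holds four atoms, N1, C5, C8 and C7, with a methoxy group on C5 and the dimethoxymethyl group on C7. The product is an open chain in which N1 links the two double bonds. As drawn, from left to right, this step is a four-electron ring opening of a 1-azetine.

The saddle point and the minima on both sides were optimised at B3LYP-D3(BJ)/def2-SVP in gas phase, and every other level here is a single point on those structures. Two questions are open. What does going to each other level do to the barrier? And what do the barrier and the reaction energy come to at each level? What follows is electronic energy at B3LYP-D3(BJ)/def2-SVP in the gas phase wherever nothing else is named, with each barrier counted from the reactant at its lowest located minimum.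

Two of the other levels change the basis set alone. For the first of them, going from B3LYP-D3(BJ)/def2-SVP to B3LYP-D3(BJ)/6-31G(d)//B3LYP-D3(BJ)/def2-SVP, in electronic energy in the gas phase, moves the barrier, counted from the reactant at its lowest located minimum, by 0.1 kcal/mol, which counts as about the same. For the second, going from B3LYP-D3(BJ)/def2-SVP to B3LYP-D3(BJ)/def2-TZVP//B3LYP-D3(BJ)/def2-SVP, in electronic energy in the gas phase, lowers the barrier, counted from the reactant at its lowest located minimum, by 1.7 kcal/mol. A third level differs in both basis set and dispersion term: going from B3LYP-D3(BJ)/def2-SVP to B3LYP/6-31G(d)//B3LYP-D3(BJ)/def2-SVP, in electronic energy in the gas phase, moves the barrier, counted from the reactant at its lowest located minimum, by 0.6 kcal/mol, which counts as about the same. With another functional on the same basis set, going from B3LYP-D3(BJ)/def2-SVP to PBE0-D3(BJ)/def2-SVP//B3LYP-D3(BJ)/def2-SVP, in electronic energy in the gas phase, raises the barrier, counted from the reactant at its lowest located minimum, by 3.9 kcal/mol. With another functional and another basis set as well, going from B3LYP-D3(BJ)/def2-SVP to M06-2X/6-311+G(d,p)//B3LYP-D3(BJ)/def2-SVP, in electronic energy in the gas phase, raises the barrier, counted from the reactant at its lowest located minimum, by 3.6 kcal/mol.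

Now the barriers themselves, in the same order. The calculation assigns the step a 41.6 kcal/mol barrier in electronic energy above the reactant at its lowest located minimum at B3LYP-D3(BJ)/def2-SVP in the gas phase. Next stands a 41.5 kcal/mol barrier in electronic energy above the reactant at its lowest located minimum at B3LYP-D3(BJ)/6-31G(d)//B3LYP-D3(BJ)/def2-SVP in the gas phase. Then comes a 39.9 kcal/mol barrier in electronic energy above the reactant at its lowest located minimum at B3LYP-D3(BJ)/def2-TZVP//B3LYP-D3(BJ)/def2-SVP in the gas phase. The third level has a 42.2 kcal/mol barrier in electronic energy above the reactant at its lowest located minimum at B3LYP/6-31G(d)//B3LYP-D3(BJ)/def2-SVP in the gas phase. After it stands a 45.5 kcal/mol barrier in electronic energy above the reactant at its lowest located minimum at PBE0-D3(BJ)/def2-SVP//B3LYP-D3(BJ)/def2-SVP in the gas phase. The remaining level has a 45.2 kcal/mol barrier in electronic energy above the reactant at its lowest located minimum at M06-2X/6-311+G(d,p)//B3LYP-D3(BJ)/def2-SVP in the gas phase.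

What separates the two sides of the step, from `COC1=N[C@H](C(OC)OC)C1` to `C=C(/N=C\C(OC)OC)OC`? The calculation arrives at a reaction energy of 7.6 kcal/mol in electronic energy between the separate, relaxed molecules of the two sides at B3LYP-D3(BJ)/def2-SVP in the gas phase. Next stands a reaction energy of 8.5 kcal/mol in electronic energy between the separate, relaxed molecules of the two sides at B3LYP-D3(BJ)/6-31G(d)//B3LYP-D3(BJ)/def2-SVP in the gas phase. Then comes a reaction energy of 6.1 kcal/mol in electronic energy between the separate, relaxed molecules of the two sides at B3LYP-D3(BJ)/def2-TZVP//B3LYP-D3(BJ)/def2-SVP in the gas phase. The third level has a reaction energy of 8.9 kcal/mol in electronic energy between the separate, relaxed molecules of the two sides at B3LYP/6-31G(d)//B3LYP-D3(BJ)/def2-SVP in the gas phase. After it stands a reaction energy of 14.0 kcal/mol in electronic energy between the separate, relaxed molecules of the two sides at PBE0-D3(BJ)/def2-SVP//B3LYP-D3(BJ)/def2-SVP in the gas phase. The remaining level has a reaction energy of 12.2 kcal/mol in electronic energy between the separate, relaxed molecules of the two sides at M06-2X/6-311+G(d,p)//B3LYP-D3(BJ)/def2-SVP in the gas phase.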